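The bonds to be made and broken in this case can be read from the labelled reaction `[N-:3]=[N+:5]=[O:8].CCO[C:7]1=[CH:9]CCCC1>>CCO[C@:7]12CCCC[C@H:9]1[N:3]=[N:5][O:8]2`. Two bonds form, O8-C7 and N3-C9, and none is drawn as cut outright. O8-N5 drops to a single bond, and C7-C9 drops to a single bond. As drawn, from left to right, this step is a 1,3-dipolar cycloaddition of nitrous oxide to an alkene.

Reading the labels, the terminal oxygen O8 of `[N-:3]=[N+:5]=[O:8]` ends on C7, the ring carbon of `CCO[C:7]1=[CH:9]CCCC1` that bears the ethoxy group. The terminal nitrogen N3 ends on C9, its neighbour in the ring, which carries one hydrogen. In the product, N3, N5 and O8 form a bridge from C9 to C7. At the saddle point the reacting atoms form a ring of five atoms.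

The saddle point and the minima on both sides were optimised at B3LYP-D3(BJ)/def2-SVP, and every other level in this discussion is a single point on those geometries. The structures leave three questions open. How high is the barrier? What is the reaction energy? How far do these numbers differ from level to level?

Here the level is B3LYP-D3(BJ)/def2-SVP in the gas phase, energies are told in electronic energy and a barrier is measured from the separated molecules, save where something else is named. The calculation gives a barrier of 22.6 kcal/mol at B3LYP-D3(BJ)/def2-SVP in the gas phase, in electronic energy, above the separated molecules. For the step as drawn, it gives a reaction energy of -9.2 kcal/mol at B3LYP-D3(BJ)/def2-SVP in the gas phase, in electronic energy, between the separate, relaxed molecules of the two sides.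

The first single point omits the dispersion term. It yields a barrier of 28.9 kcal/mol at B3LYP/def2-SVP//B3LYP-D3(BJ)/def2-SVP in the gas phase, in electronic energy, above the separated molecules, and the two sides are separated by a reaction energy of -3.6 kcal/mol at B3LYP/def2-SVP//B3LYP-D3(BJ)/def2-SVP in the gas phase, in electronic energy, between the separate, relaxed molecules of the two sides. At B3LYP-D3(BJ)/def2-SVP, in electronic energy, the D3(BJ) dispersion term lowers the barrier, counted from the separated molecules, by 6.3 kcal/mol.

The next single point restores the dispersion term and changes the basis set. Here the calculation arrives at a barrier of 26.0 kcal/mol at B3LYP-D3(BJ)/def2-TZVP//B3LYP-D3(BJ)/def2-SVP in the gas phase, in electronic energy, above the separated molecules, alongside a reaction energy of -5.4 kcal/mol at B3LYP-D3(BJ)/def2-TZVP//B3LYP-D3(BJ)/def2-SVP in the gas phase, in electronic energy, between the separate, relaxed molecules of the two sides. Set against B3LYP-D3(BJ)/def2-SVP, B3LYP-D3(BJ)/def2-TZVP//B3LYP-D3(BJ)/def2-SVP raises the barrier, counted from the separated molecules, by 3.4 kcal/mol; both barriers are in electronic energy in the gas phase.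

A further level keeps that basis set and changes the functional. It yields a barrier of 31.9 kcal/mol at M06-2X/def2-TZVP//B3LYP-D3(BJ)/def2-SVP in the gas phase, in electronic energy, above the separated molecules, paired with a reaction energy of -12.2 kcal/mol at M06-2X/def2-TZVP//B3LYP-D3(BJ)/def2-SVP in the gas phase, in electronic energy, between the separate, relaxed molecules of the two sides. Set against B3LYP-D3(BJ)/def2-SVP, M06-2X/def2-TZVP//B3LYP-D3(BJ)/def2-SVP raises the barrier, counted from the separated molecules, by 9.3 kcal/mol; both barriers are in electronic energy in the gas phase.

A third functional on that basis set brings a barrier of 28.7 kcal/mol at ωB97M-V/def2-TZVP//B3LYP-D3(BJ)/def2-SVP in the gas phase, in electronic energy, above the separated molecules, paired with a reaction energy of -15.3 kcal/mol at ωB97M-V/def2-TZVP//B3LYP-D3(BJ)/def2-SVP in the gas phase, in electronic energy, between the separate, relaxed molecules of the two sides. Set against B3LYP-D3(BJ)/def2-SVP, ωB97M-V/def2-TZVP//B3LYP-D3(BJ)/def2-SVP raises the barrier, counted from the separated molecules, by 6.1 kcal/mol; both barriers are in electronic energy in the gas phase.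

The last level returns to the basis set of the geometries with a fourth functional. Its single point yields a barrier of 27.6 kcal/mol at ωB97X-D/def2-SVP//B3LYP-D3(BJ)/def2-SVP in the gas phase, in electronic energy, above the separated molecules, paired with a reaction energy of -13.4 kcal/mol at ωB97X-D/def2-SVP//B3LYP-D3(BJ)/def2-SVP in the gas phase, in electronic energy, between the separate, relaxed molecules of the two sides. Set against B3LYP-D3(BJ)/def2-SVP, ωB97X-D/def2-SVP//B3LYP-D3(BJ)/def2-SVP raises the barrier, counted from the separated molecules, by 5.0 kcal/mol; both barriers are in electronic energy in the gas phase.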